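`COc1ccc([CH:2]=[N+:3]=[N-:4])cc1.c1coc([C:6]#[CH:1])c1`

We change one group and nothing else: the substituent on C6 of the alkyne is a 2-furyl ring in one member and a cyanomethyl group in the other. On the board we draw the 2-furyl member, `COc1ccc([CH:2]=[N+:3]=[N-:4])cc1.c1coc([C:6]#[CH:1])c1>>COc1ccc([C@H:2]2[N:3]=[N:4][CH:1]=[C:6]2c2ccco2)cc1`, and beside it the cyanomethyl member, `COc1ccc([CH:2]=[N+:3]=[N-:4])cc1.N#CC[C:6]#[CH:1]>>COc1ccc([C@@H:2]2[N:3]=[N:4][CH:1]=[C:6]2CC#N)cc1`. The diazo compound is the same in both, `COc1ccc([CH:2]=[N+:3]=[N-:4])cc1`, with C2 bearing its hydrogen and the methoxy-substituted benzene ring.

Reading the drawings, C2-C6 forms and N4-C1 forms. The new ring holds C2, N3, N4, C1 and C6, so five atoms in all, as in `COc1ccc([C@H:2]2[N:3]=[N:4][CH:1]=[C:6]2c2ccco2)cc1`. The varied group therefore stands directly on C6, an atom that gains a bond, while C1, its neighbour, keeps its hydrogen and gains a bond to N4. The 2-furyl ring joins C6 through a ring carbon; the cyanomethyl group joins it through a methylene end, with the cyano group one atom out.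

What does the change on that carbon do to the barrier? What does it do to the bonds at the saddle point? And where does the step end?

Let us settle our terms for the energies. The setting, unless another is named: electronic energy, ωB97M-V/def2-TZVP//B3LYP-D3(BJ)/def2-SVP, the gas phase, with a barrier measured from the separated molecules. In the calculation, going from the cyanomethyl member to the 2-furyl member raises the barrier in electronic energy above the separated molecules at ωB97M-V/def2-TZVP//B3LYP-D3(BJ)/def2-SVP in the gas phase by 1.4 kcal/mol, from 11.6 kcal/mol to 13.0 kcal/mol.

Now we put the two saddle points side by side, each with its reacting atoms in a ring of five. For what comes next, by bond order is meant the Wiberg bond order in the IAO basis, by charge the IAO charge, at B3LYP-D3(BJ)/def2-SVP. We begin at the carbon that carries the group: has C2-C6 come as far in one member as in the other? And N4-C1, at the other end of the forming ring? How evenly do the two bonds change, and what charges sit on C2, N4, C6 and C1? The two members are about the same in the mean share of their change in bond order that the two forming bonds have made, the charge on C2, the charge on N4, the charge on C6, the charge on C1 and the synchronicity, all at the transition state. As for the position along the path, the transition state is early in both members.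

We turn to the far end of the path, where the two rings are closed. There, the reaction energy in electronic energy between the separate, relaxed molecules of the two sides at ωB97M-V/def2-TZVP//B3LYP-D3(BJ)/def2-SVP in the gas phase for the cyanomethyl member, -56.7 kcal/mol, and that for the 2-furyl member, -57.6 kcal/mol, are about the same.

Another pair of barriers goes on the board: the barrier in electronic energy above the separated molecules at B3LYP-D3(BJ)/def2-SVP in the gas phase for the 2-furyl member, 9.5 kcal/mol, is higher than that for the cyanomethyl member, 8.1 kcal/mol.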